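The bonds to be made and broken sit at silicon in this reaction: `CC[C:6](=[O:1])/[C:5](Br)=[C:8](/C)[O:7][Si:9](C)(C)C>>CC/[C:6]([O:1][Si:9](C)(C)C)=[C:5](\Br)[C:8](C)=[O:7]`. The step drawn here, read from left to right, is a 1,5-shift of a silyl group between the two oxygens of a silyl enol ether of a 1,3-dicarbonyl compound. O1-Si9 forms. O7-Si9 breaks.

The reactant, `CC[C:6](=[O:1])/[C:5](Br)=[C:8](/C)[O:7][Si:9](C)(C)C`, is built on a backbone of three carbons, C6, C5 and C8. C6 is a ketone carbon: it carries an ethyl group, a double bond to O1 and a single bond to C5. C5 carries a bromine and a double bond to C8. C8 carries a methyl group and a single bond to O7. O7 is bound to Si9, the silicon of the trimethylsilyl group, whereas O1 has C6 as its one neighbour. Between the two oxygens runs a chain of five atoms: O1, C6, C5, C8, O7. The silyl group has to leave O7 and arrive at O1, at the opposite end of that chain. Si9 has four bonds in both structures: three to methyl carbons and one to oxygen.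

In the product, `CC/[C:6]([O:1][Si:9](C)(C)C)=[C:5](\Br)[C:8](C)=[O:7]`, the silyl group is bound to O1. O1-C6 drops to a single bond, and C6-C5 rises to a double bond. C5-C8 drops to a single bond, and C8-O7 rises to a double bond, which makes C8 the ketone carbon. The ethyl group, the bromine and the methyl group on C8 stay on their carbons. Both molecules are neutral, and they are isomers.

Barriers from the reactant at its lowest located minimum, in electronic energy, in the gas phase, on geometries optimised at B3LYP-D3(BJ)/def2-SVP. At B3LYP-D3(BJ)/def2-SVP this step's barrier is 9.3 kcal/mol, at B3LYP-D3(BJ)/def2-TZVP 10.6 kcal/mol: a move by +1.3 kcal/mol. That move has a median of +0.7 kcal/mol in its class (96 steps computed alike) and runs from +0.2 kcal/mol to +1.4 kcal/mol in eight of ten: this step lies inside that span. A next step of this class computed alike: its barrier at B3LYP-D3(BJ)/def2-SVP plus the class's median, give or take 0.7 kcal/mol, is what to expect at B3LYP-D3(BJ)/def2-TZVP: it held in eight of ten or more of these steps. This step's own sum, 10.0 kcal/mol, misses its barrier at B3LYP-D3(BJ)/def2-TZVP by 0.6 kcal/mol: within the allowance; with nothing added the two barriers lie 1.3 kcal/mol apart; this step is one of the 96 steps counted.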